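The forecaster saw two drawn structures, the bonds that change, and the names of the level and the medium. It saw no energy, no distance and no bond order. The reactant is `C[c:7]1[cH:2]o[c:9](N)[c:6]1O`, a five-membered ring of four carbons and one oxygen. C9 bears the amino group, C6 the hydroxy group, C7 the methyl group, and C2 a hydrogen. C9 and C2 are the two carbons joined to the ring oxygen, and in the reactant they are not joined to each other.

What has to happen? The product is `C[C:7]1=[C:6](O)[C@@:9]2(N)O[C@H:2]21`. The bond C9-C2 forms across the ring. C9, C2 and the oxygen then make a three-membered ring, and C9, C6, C7 and C2 make a four-membered ring fused to it. No drawn bond breaks. The one double bond left in the drawing lies between C6 and C7.

How high did the forecaster put the climb? The forecaster reasoned that the flat conjugated ring would be dismantled while two small rings are built at once. It expected the product to lie high above the reactant, and it expected the barrier to be higher still. The forecaster thought that a thermal closure of this four-electron unit should be electronically unfavourable. It also reasoned that the amino and hydroxy groups would ease the pyramidalisation of C9, and that this should take something off the cost.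

Where did it put the transition state? The forecaster argued that so costly a step should have a saddle point resembling the product. It expected the distance between C9 and C2 to be compressed to somewhere near the midpoint between its two end values, and it guessed a value on the product side of that midpoint.

Now the geometry. The calculation gives C9-C2 at 1.92 Å at the transition state, against C9-C2 at 1.47 Å at the product end of the path. On this distance, the blind forecast of 1.85 Å for C9-C2 at the transition state was 0.07 Å too short, which counts as a hit. The saddle point has a single imaginary frequency of 426i cm-1, and the path has a single stage.

How is electron density shared at that point? A convention comes in here: by bond order is meant the Wiberg bond order in the IAO basis, by charge the IAO charge, at B3LYP-D3(BJ)/def2-SVP. The calculation gives a bond order of 0.44 for C9-C2 at the transition state. Around the four-membered ring it gives a bond order of 0.95 for C9-C6, a bond order of 1.74 for C6-C7 and a bond order of 0.98 for C7-C2. The two closing carbons can be followed by their charges. For the carbon that bears the amino group the calculation gives C9 with a charge of 0.24 e at the reactant end of the path and C9 with a charge of 0.39 e at the transition state. For its partner it gives C2 with a charge of -0.03 e at the reactant end of the path and C2 with a charge of -0.26 e at the transition state.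

How far along is the new bond? By the calculation, C9-C2 stands at 41% of its change in bond order. On the position of the saddle point, the blind forecast that the transition state would be late does not hold: this is a central transition state.

What does the step cost? One convention covers the energies: unless something else is named, an energy here is an electronic energy at ωB97M-V/def2-TZVP on geometries from B3LYP-D3(BJ)/def2-SVP in the gas phase, and a barrier is counted from the minimum at the reactant end of the path. Between its two ends the calculation gives a reaction energy in electronic energy between the minima at the two ends of the path at ωB97M-V/def2-TZVP//B3LYP-D3(BJ)/def2-SVP in the gas phase that comes to 56.7 kcal/mol. For the climb, two other functionals are at hand. The calculation gives a barrier of 84.1 kcal/mol in electronic energy above the minimum at the reactant end of the path at B3LYP-D3(BJ)/def2-SVP in the gas phase. It gives a barrier of 84.1 kcal/mol in electronic energy above the minimum at the reactant end of the path at M06-2X/def2-TZVP//B3LYP-D3(BJ)/def2-SVP in the gas phase. The third value from the calculation is a barrier of 82.6 kcal/mol in electronic energy above the minimum at the reactant end of the path at ωB97M-V/def2-TZVP//B3LYP-D3(BJ)/def2-SVP in the gas phase. On the height, the blind forecast of 60.0 kcal/mol for the barrier in electronic energy above the minimum at the reactant end of the path at ωB97M-V/def2-TZVP//B3LYP-D3(BJ)/def2-SVP in the gas phase was 22.6 kcal/mol too low.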